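Which bonds have to be made and broken in this step, `C[N+:2](=[CH2:3])[C-:5](C#N)[C:9](C1OCCO1)=[O:1]>>C[N:2]1[CH2:3][O:1][C:9](C2OCCO2)=[C:5]1C#N`? The step drawn here, read from left to right, is a ring closure of an acyl azomethine ylide to a 4-oxazoline. You have one new bond to make: C3-O1 forms, joining the methylene carbon C3 to the carbonyl oxygen O1. And which bond is gone? You will find none gone, as drawn: no atom leaves its partner. What you see instead are changes of bond type. N2-C3 drops to a single bond, C9-O1 drops to a single bond, and C5-C9 rises to a double bond.

What is the reactant, then? Its reacting part is an open chain. N2 carries a formal plus charge, a methyl group, a double bond to C3 and a single bond to C5. C5 carries a formal minus charge and a cyano group, and it is bonded to the carbonyl carbon C9. Besides O1, C9 carries a five-membered ring of two oxygens and three carbons, attached through the carbon between those two oxygens. And the product? It carries no formal charges and holds a new five-membered ring. Its members are N2, C3, O1, C9 and C5.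

The geometries come from B3LYP-D3(BJ)/def2-SVP and stay the same at both levels; the comparison is of electronic energies in the gas phase; by reaction energy is meant the difference between the reactant and the product, each at its lowest located minimum. For this step the calculation gives a reaction energy of -6.9 kcal/mol at M06-2X/def2-TZVP and of -8.5 kcal/mol at ωB97M-V/def2-TZVP, a shift of -1.6 kcal/mol. Over 55 counted steps of this class, the median shift is -1.2 kcal/mol and eight of ten fall between -1.5 kcal/mol and -0.7 kcal/mol; among those counted, this step lies under that span. Given a further step of the class, take 1.2 kcal/mol off the value at M06-2X/def2-TZVP, and the result estimates that step's reaction energy at ωB97M-V/def2-TZVP, allowing 0.5 kcal/mol, that span's farthest reach from its median; what the margin covers is the shift's spread among the counted steps, not the error of either level. Applied to this step, the rule turns -6.9 kcal/mol into -8.1 kcal/mol (less 1.2 kcal/mol); the calculation at ωB97M-V/def2-TZVP has -8.5 kcal/mol; the two values lie 0.4 kcal/mol apart, inside the margin; if the 1.2 kcal/mol is left out, the gap comes to 1.6 kcal/mol; since the margin is the span's longer side, a step beyond the end nearer the median can still lie inside it.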